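`C1CC1[C:9]#[N+:8][O-:6].N#C/[CH:3]=[CH:2]/Cl`

I start with the ring. Five atoms carry every change at the saddle point: C9, N8, O6, C3, C2. Three of them come from `C1CC1[C:9]#[N+:8][O-:6]`, where C9 bears the cyclopropyl group, N8 carries the formal positive charge and O6 the formal negative one. The other two come from `N#C/[CH:3]=[CH:2]/Cl`, where C3 bears the cyano group and C2 bears the chlorine.

Now I pair the ends. C9 meets C2, and C9-C2 forms. O6 meets C3, and O6-C3 forms. That makes two new bonds, and nothing breaks outright. Inside the first molecule, C9-N8 drops to a double bond. In the alkene, C2-C3 drops to a single bond. I write down the product: `N#C[C@H:3]1[O:6][N:8]=[C:9](C2CC2)[C@@H:2]1Cl`. Its new ring holds oxygen and nitrogen side by side, with chlorine and the cyano group on neighbouring carbons. Both formal charges are gone in this drawing.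

The step is settled. Next I fix the convention: energies are given in electronic energy at B3LYP-D3(BJ)/def2-SVP in the gas phase, unless something else is named, and a barrier is counted from the separated molecules. This is also the level at which the saddle point and the minima on both sides were optimised. Every other level enters as a single point on those same geometries.

What do I want to know? How far does the barrier of this one step depend on the level that I name with it? What happens when I keep the basis set and swap only the functional? What happens with the other basis set after that? And what does the last level in the row do?

I take the shifts in that order. I begin with the swap that keeps the basis set: in electronic energy in the gas phase, the change from B3LYP-D3(BJ)/def2-SVP to PBE0-D3(BJ)/def2-SVP//B3LYP-D3(BJ)/def2-SVP moves the barrier, counted from the separated molecules, by 0.1 kcal/mol, which counts as about the same. I commit to that and move on. With the triple-zeta set on the same functional, in electronic energy in the gas phase, the change from B3LYP-D3(BJ)/def2-SVP to PBE0-D3(BJ)/def2-TZVP//B3LYP-D3(BJ)/def2-SVP raises the barrier, counted from the separated molecules, by 2.5 kcal/mol. Then comes the last level in my row: in electronic energy in the gas phase, the change from B3LYP-D3(BJ)/def2-SVP to ωB97X-D/def2-TZVP//B3LYP-D3(BJ)/def2-SVP raises the barrier, counted from the separated molecules, by 7.4 kcal/mol.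

Three shifts are now in hand, each counted from the geometry's own level. I still need the heights themselves, in the same order, each with its level beside it. For this five-atom saddle point, on the geometries optimised at B3LYP-D3(BJ)/def2-SVP, the saddle point's and those of the minima on both sides, the barrier in electronic energy above the separated molecules in the gas phase comes to 8.2 kcal/mol at B3LYP-D3(BJ)/def2-SVP, 8.1 kcal/mol at PBE0-D3(BJ)/def2-SVP, 10.7 kcal/mol at PBE0-D3(BJ)/def2-TZVP and 15.6 kcal/mol at ωB97X-D/def2-TZVP.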